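`CC(=O)[C:4]#[N+:6][O-:8].CCOC(=O)[C:3]#[CH:1]`

The ring in which the bonds change has five atoms, C4, N6, O8, C1 and C3, and it stands open on the left of the drawn reaction: `CC(=O)[C:4]#[N+:6][O-:8].CCOC(=O)[C:3]#[CH:1]>>CCOC(=O)[c:3]1[c:4](C(C)=O)[n:6][o:8][cH:1]1`. The step drawn here, read from left to right, is a 1,3-dipolar cycloaddition of a nitrile oxide to an alkyne. The nitrile oxide `CC(=O)[C:4]#[N+:6][O-:8]` supplies a chain of three atoms, C4, N6 and O8, with a triple bond C4-N6, a formal positive charge on N6 and a formal negative charge on O8. An acetyl group stands on C4. Its partner, the ethyl ester of propiolic acid `[CH:1]#[C:3]C(=O)OCC`, is a terminal alkyne and supplies the two atoms of the triple bond C3-C1: C1 bears a hydrogen, and C3 bears the ethyl ester group. The product `CCOC(=O)[c:3]1[cH:1][o:8][n:6][c:4]1C(C)=O` is one neutral molecule, an isoxazole, a five-membered ring with its nitrogen and oxygen adjacent. Two bonds are new on the product side. C4-C3 forms between the nitrile oxide carbon and the alkyne carbon that bears the ester group, and O8-C1 forms between the oxygen and the alkyne carbon that bears the hydrogen. No connection between two atoms is gone. What is gone is the pair of triple bonds: C4-N6 and C3-C1 are double bonds in the product as drawn, and the formal charges on N6 and O8 are absent from it. Everything here is at B3LYP-D3(BJ)/def2-SVP in the gas phase, the geometries and harmonic frequencies too; a reaction energy here is the product side's energy less the reactant side's, taken between the separate, relaxed molecules of the two sides; throughout this class two molecules become one. This step's reaction energy: -85.4 kcal/mol in electronic energy, -80.8 kcal/mol with zero-point energy; the correction is +4.6 kcal/mol. Zero-point energy is what vibrations hold even at absolute zero; where two molecules join, part of their translation and rotation turns into new vibrations, which add to the product side's zero-point energy. Over 22,029 computed steps of every class in which two molecules become one (up to 28 non-hydrogen atoms), +4.5 kcal/mol is the median correction, and from +3.4 kcal/mol to +5.6 kcal/mol lie four in five; for a similar step of a class not counted here: add 4.5 kcal/mol to its electronic reaction energy; margin 1.1 kcal/mol. That count is mostly of cycloadditions, though, and a whole class of any kind can lie outside its margin. Set apart as this class, 231 counted steps show a median correction of +4.7 kcal/mol, with +3.9 kcal/mol to +5.1 kcal/mol for four in five; this step's own correction lies inside that range. On a further step of the class the estimate of the reaction energy with zero-point energy is its electronic reaction energy plus 4.7 kcal/mol, give or take 0.8 kcal/mol, as far as that range reaches from the median; a margin here is on the correction alone, not on the reaction energy's own accuracy. On this step the coarser rule gives -80.9 kcal/mol against -80.8 kcal/mol computed: 0.1 kcal/mol apart, inside the coarser rule's margin of 1.1 kcal/mol. With the class's median instead, -85.4 kcal/mol plus 4.7 kcal/mol makes -80.7 kcal/mol, 0.1 kcal/mol away from the computed -80.8 kcal/mol, inside the class's margin of 0.8 kcal/mol; on this step neither rule is the closer.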